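`COc1ccc([C:5]2=[C:7](C#N)[C@@H:8]3O[C@H:6]2[CH:9]=[CH:4]3)cc1`

Reading the reactant: C5 carries the methoxyphenyl ring, C7 carries the cyano group, and a ring double bond joins these two carbons. C8 and C6 are the bridgeheads. Each holds one hydrogen and the bridging oxygen; C8 is also bonded to C7, and C6 to C5. The remaining bridge is C4 and C9, joined by a double bond and bearing only hydrogens.

The step as drawn is `COc1ccc([C:5]2=[C:7](C#N)[C@@H:8]3O[C@H:6]2[CH:9]=[CH:4]3)cc1>>COc1ccc(-[c:5]2[c:7](C#N)[cH:8]o[cH:6]2)cc1.[CH:4]#[CH:9]`.

The step drawn here, read from left to right, is a retro-Diels-Alder loss of an alkyne from a 7-oxanorbornadiene to a furan.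

Two bonds break, C8-C4 and C6-C9, and no bond is drawn as forming. C4 and C9 leave as the alkyne, and C9-C4 ends as its triple bond. In the ring that keeps the oxygen, C8-C7 and C5-C6 rise to double bonds, and C7-C5 drops to a single bond. The methoxyphenyl ring and the cyano group stay where they were.

So, three things to pin down. How high is the saddle point between these two ends? How does that height depend on the kind of energy quoted? And where does the path end relative to where it began?

For the notes: unless something else is named, an energy here is an electronic energy at ωB97M-V/def2-TZVP on geometries from B3LYP-D3(BJ)/def2-SVP in the gas phase, and a barrier is counted from the reactant at its lowest located minimum. The calculation finds a barrier of 44.0 kcal/mol in electronic energy above the reactant at its lowest located minimum at ωB97M-V/def2-TZVP//B3LYP-D3(BJ)/def2-SVP in the gas phase. Every number from here on belongs to one and the same saddle point, and only the quantity quoted differs.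

The next rung of the ladder carries a barrier of 40.6 kcal/mol in electronic energy with zero-point energy above the reactant at its lowest located minimum at ωB97M-V/def2-TZVP//B3LYP-D3(BJ)/def2-SVP in the gas phase. Enthalpy is the rung beyond, with a barrier of 41.2 kcal/mol in enthalpy above the reactant at its lowest located minimum at ωB97M-V/def2-TZVP//B3LYP-D3(BJ)/def2-SVP in the gas phase. Free energy then brings a barrier of 40.0 kcal/mol in free energy (harmonic, 1 atm) above the reactant at its lowest located minimum at ωB97M-V/def2-TZVP//B3LYP-D3(BJ)/def2-SVP in the gas phase. For comparison, going from electronic energy to free energy (harmonic, 1 atm) at B3LYP-D3(BJ)/def2-SVP in the gas phase lowers the barrier, counted from the reactant at its lowest located minimum, by 4.1 kcal/mol.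

Now the soft vibrations. The treatment after Grimme takes each vibration's entropy between that of a harmonic oscillator and that of a free rotor, the softer the vibration the closer to the rotor, and leaves zero-point energy and enthalpy harmonic. With it the step has a barrier of 40.1 kcal/mol in free energy (low modes after Grimme, 1 atm) above the reactant at its lowest located minimum at ωB97M-V/def2-TZVP//B3LYP-D3(BJ)/def2-SVP in the gas phase.

The standard state is the remaining switch. For the harmonic treatment it gives a barrier of 40.0 kcal/mol in free energy (harmonic, 1 M) above the reactant at its lowest located minimum at ωB97M-V/def2-TZVP//B3LYP-D3(BJ)/def2-SVP in the gas phase. For the Grimme treatment it gives a barrier of 40.1 kcal/mol in free energy (low modes after Grimme, 1 M) above the reactant at its lowest located minimum at ωB97M-V/def2-TZVP//B3LYP-D3(BJ)/def2-SVP in the gas phase.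

That leaves the other end of the path, the furan and the alkyne.

The step ends with a reaction energy in electronic energy between the minima at the two ends of the path at ωB97M-V/def2-TZVP//B3LYP-D3(BJ)/def2-SVP in the gas phase that comes to 16.1 kcal/mol.

Beside it stands a reaction energy in electronic energy between the minima at the two ends of the path at B3LYP-D3(BJ)/def2-SVP in the gas phase that comes to 15.5 kcal/mol.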